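Student: In `O=[C:1](O)[O:7][C:9](=O)[OH:3]>>O=[C:9]=[O:7].O=[C:1](O)[OH:3]`, which bonds change, and how high is the barrier of this step?

Tutor: C1-O3 has to be made, C1-O7 and C9-O3 have to be broken, and C9-O7 rises to a double bond. In this step a carbon-oxygen bond forms, two carbon-oxygen bonds break and a carbon-oxygen single bond becomes a double bond; the steps of its class, steps that start from one molecule, taken from two public data sets and computed anew, all share this pattern of bonds between the same elements. The sorting looks at the changing bonds and at which of them share an atom, at nothing beyond in the molecule; the members hold up to 10 non-hydrogen atoms.

Let us read the reactant slowly, since everything starts from that drawing. It is a single open chain with two carbons, C1 and C9, and the oxygen O7 is the bridge between them. Each of these carbons bears three oxygens. On C1 we find O7, a doubly bonded oxygen and a hydroxy group that carries no label. On C9 we find O7, a doubly bonded oxygen and the hydroxy oxygen O3, which carries a hydrogen. The drawing has no formal charges. O3 starts out bonded to C9, and C1 is the atom it has to end up on, two bonds away from C9 along the chain. At the saddle point the reacting atoms C1, O3, C9 and O7 form a ring of four atoms. The single molecule then gives two. One is carbonic acid, where C1 now bears two hydroxy groups, O3 with its hydrogen being the new one. The other is carbon dioxide, where C9 has double bonds to two oxygens, O7 being one of them.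

Both barriers count from the minimum at the reactant end of the path, at B3LYP-D3(BJ)/def2-SVP, with geometries and harmonic frequencies of that level, as an ideal gas at 298.15 K and 1 atm; in this class one molecule passes through the saddle point. To reach a free energy of activation the electronic barrier is corrected for zero-point energy, for thermal enthalpy and, through minus the temperature times its change, for entropy. This step's barrier: 41.2 kcal/mol in electronic energy, 39.9 kcal/mol in free energy; the correction is -1.3 kcal/mol. Over 110 counted steps of the class: a median correction of -2.1 kcal/mol, -3.4 kcal/mol to -0.9 kcal/mol for four in five; this step's correction lies inside that range. On a further step of the class take 2.1 kcal/mol off the electronic barrier and keep a margin of 1.3 kcal/mol: that held in at least four of five counted steps. Applied here the rule yields 39.1 kcal/mol, the calculation 39.9 kcal/mol; that leaves 0.8 kcal/mol, which is inside the margin.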